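A: The forecaster saw the two structures, the bonds that change, the level, the medium and the question put to it. It saw no number of the calculation, neither an energy nor a distance nor a charge.

B: Then show me what it saw.

A: The step as drawn is `CC/[N:2]=[C:3](\C)[O:9][C:8](=O)c1ccc(Br)cc1>>CC[N:2]([C:3](C)=[O:9])[C:8](=O)c1ccc(Br)cc1`.

B: What do we call that?

A: As drawn, from left to right, this step is a Mumm rearrangement.

B: Read the drawing for me, atom by atom.

A: In the reactant C3 carries a methyl group, a double bond to N2 and a single bond to O9. N2 bears an ethyl group. O9 is joined to C8, the carbonyl carbon of a para-bromophenyl acyl group. In the product N2 bears the ethyl group, C3 and C8, and O9 is a carbonyl oxygen on C3.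

B: Which bonds are in play?

A: N2-C8 forms and O9-C8 breaks. C3-O9 rises to a double bond, and C3-N2 drops to a single bond. The acyl group on C8 travels from O9 to N2 within one molecule.

B: How did the forecaster think that happens?

A: The forecaster reasoned that the lone pair on N2 would attack C8 while O9-C8 lengthened. It pictured C8 bridged between N2 and O9 in a tight cyclic transition state. The forecaster argued that the electrons of the carbon-nitrogen double bond would shift toward the carbon-oxygen bond.

B: And its estimate of the cost?

A: The forecaster judged that the tight cyclic array would be the dominant cost. It thought that the small methyl and ethyl groups would leave N2 a reasonable nucleophile. The forecaster reasoned that the bromine would be mildly withdrawing. It also expected the aryl conjugation to slow the addition somewhat. It assumed that no solvent or catalyst would help the transfer.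

B: And the shape of the saddle point?

A: The forecaster reasoned that the tight geometry would keep the transition state fairly symmetric. It expected N2-C8 and O9-C8 to stand at partial-bond distances. N2-C8 should be the longer of the two, the forecaster thought. It expected a central arrangement.

B: How high is the climb, then?

A: Energies come with a convention: energies are given in free energy (harmonic, 1 M) at ωB97M-V/def2-TZVP//B3LYP-D3(BJ)/def2-SVP in the gas phase and a barrier is counted from the reactant at its lowest located minimum, unless something else is named. The calculation gives a 21.0 kcal/mol barrier at ωB97M-V/def2-TZVP//B3LYP-D3(BJ)/def2-SVP in the gas phase, in free energy (harmonic, 1 M), above the reactant at its lowest located minimum. The blind forecast of 28.0 kcal/mol for the barrier in free energy (harmonic, 1 M) above the reactant at its lowest located minimum at ωB97M-V/def2-TZVP//B3LYP-D3(BJ)/def2-SVP in the gas phase turned out 7.0 kcal/mol too high.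

B: And the other end of the step?

A: Next comes a -10.3 kcal/mol reaction energy at ωB97M-V/def2-TZVP//B3LYP-D3(BJ)/def2-SVP in the gas phase, in free energy (harmonic, 1 M), between the reactant and the product, each at its lowest located minimum.

B: Now the two distances, the new bond to begin with.

A: The computed path has an N2-C8 distance of 1.42 Å at the product end of the path and an N2-C8 distance of 1.85 Å at the transition state. The forecast of 1.90 Å for N2-C8 turned out 0.05 Å too long, which counts as a hit.

B: And the bond that breaks?

A: That path also has an O9-C8 distance of 1.39 Å at the reactant end of the path and an O9-C8 distance of 1.73 Å at the transition state. The forecast of 1.80 Å for O9-C8 turned out 0.07 Å too long, which counts as a hit.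

B: What do the atoms say along the way?

A: For the atoms and bonds, the charges are IAO charges and the bond orders are of Wiberg's kind, in the IAO basis, at B3LYP-D3(BJ)/def2-SVP. The optimised structure pairs C8 with a charge of 0.53 e at the reactant end of the path with C8 with a charge of 0.49 e at the transition state. Beside them stand O9 with a charge of -0.35 e at the reactant end of the path and O9 with a charge of -0.43 e at the transition state. Then come N2 with a charge of -0.33 e at the reactant end of the path and N2 with a charge of -0.26 e at the transition state.

B: And the bonds themselves at the saddle point?

A: Across the reacting atoms the saddle point shows an N2-C8 bond order of 0.46 and an O9-C8 bond order of 0.51. Around C3 stand a C3-O9 bond order of 1.27 and a C3-N2 bond order of 1.57.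

B: How far along does that put them?

A: N2-C8 has made 43% of its change in bond order, and O9-C8 has made 46% of its change in bond order. On average the two forming and breaking bonds stand at 44% of their change in bond order. The blind forecast that the transition state would be central holds: this is a central transition state.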